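Trust nothing that cannot be read off the drawing, so begin there. At the reactant end of the path stand two separate molecules, `COC(=O)C[N+:8](=[CH2:9])[O-:5]` and `CC/[CH:2]=[CH:4]/C`. Check the atoms one at a time. N8 carries a formal positive charge and O5 a formal negative charge. C9 is a methylene end, joined to N8 by a double bond, and N8 also holds a side chain that ends in the ester group. In the alkene, a double bond joins C2 and C4; C2 bears an ethyl group and C4 a methyl group. Written as one step, the change is `COC(=O)C[N+:8](=[CH2:9])[O-:5].CC/[CH:2]=[CH:4]/C>>CC[C@H:2]1[CH2:9][N:8](CC(=O)OC)[O:5][C@@H:4]1C`.

As drawn, from left to right, this step is a 1,3-dipolar cycloaddition of a nitrone to an alkene.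

The drawing demands this much. Two bonds form, C9-C2 and O5-C4, and a ring of five atoms closes through C2, C9, N8, O5 and C4. C9-N8 drops to a single bond, and so does C2-C4. N8-O5 is drawn as a single bond on both sides. N8 keeps its side chain, C2 its ethyl group and C4 its methyl group.

That is the bookkeeping; any number needs its terms stated. The terms are these: the setting, unless another is named: electronic energy, B3LYP-D3(BJ)/def2-SVP, the gas phase, with a barrier measured from the complex of the two partners. Bond orders are Wiberg bond orders in the IAO basis.

Now look at C9 and C2, and at O5 and C4. Where do these atoms stand at the near edge of the stretch in which bonds change, and what energy goes with that position? Once 1% of the stretch of the path in which the bonds change lies behind, the electronic energy at B3LYP-D3(BJ)/def2-SVP in the gas phase has come to 8.4 kcal/mol above the complex of the two partners; C9-C2 measures 2.73 Å (bond order 0.06), O5-C4 measures 2.59 Å (0.05).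

Where on the way does the transition state lie? 47% of the stretch of the path in which the bonds change lies before the transition state. How high is that point? The calculation puts the climb at a barrier of 17.3 kcal/mol in electronic energy above the complex of the two partners at B3LYP-D3(BJ)/def2-SVP in the gas phase, with a barrier of 20.6 kcal/mol in electronic energy above the complex of the two partners at ωB97M-V/def2-TZVP//B3LYP-D3(BJ)/def2-SVP in the gas phase beside it. At this transition state the reacting atoms form a ring of five atoms, and its shape is endo, with methyl as the reference group.

How far have the changing bonds come at that point? Judged by how far the bond changes have come at the transition state, 36% on average (under 40% early, over 60% late), the transition state is early; the per cent of the stretch says where it lies on the way, which is another measure. The path has a single stage.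

Now stay with the same atoms at the other edge of the stretch. What joins C9 to C2 there, and O5 to C4? Once 99% of the stretch of the path in which the bonds change lies behind, the electronic energy at B3LYP-D3(BJ)/def2-SVP in the gas phase has come to 15.9 kcal/mol below the complex of the two partners; C9-C2 measures 1.59 Å (bond order 0.95), O5-C4 measures 1.58 Å (0.86).

Still, at 99% of that stretch the path is not yet at its end: the energy there lies 8.5 kcal/mol above the minimum at the product end of the path. The step as a whole comes to a reaction energy of -24.4 kcal/mol in electronic energy between the minima at the two ends of the path at B3LYP-D3(BJ)/def2-SVP in the gas phase.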